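`C[C:6](=[O:9])[C@@H:8](c1ccncc1)[SiH:7](C)C`

A: We begin at the reactant end of the path, where Si7 is bonded to C8. C8 also carries one hydrogen, a pyridine ring and the carbonyl carbon C6. C6 holds a methyl group and its double bond to O9, and O9 has no bond to silicon.

B: What else is on silicon?

A: Two methyl groups and one hydrogen. The ring nitrogen stands opposite the ring carbon bonded to C8. The reaction as drawn is `C[C:6](=[O:9])[C@@H:8](c1ccncc1)[SiH:7](C)C>>C/[C:6]([O:9][SiH:7](C)C)=[CH:8]/c1ccncc1`.

B: Read the right-hand side for me.

A: Si7 is bonded to O9 there, with its two methyl groups and its hydrogen unchanged. C8 keeps its hydrogen and the ring, and C6 keeps its methyl group.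

B: Which bonds does that touch?

A: Si7-O9 forms and Si7-C8 breaks. C8-C6 rises to a double bond, and C6-O9 drops to a single bond. The chain C8, C6, O9 holds three atoms, so silicon passes from one end of it to the other.

B: What do you call the step?

A: The step drawn here, read from left to right, is a 1,3-shift of a silyl group from carbon to oxygen.

B: Before any numbers, what are we counting from?

A: Barriers are counted from the minimum at the reactant end of the path; unless something else is named they are given in electronic energy, in the gas phase, at B3LYP-D3(BJ)/def2-SVP. For the bonds, bond orders are Wiberg bond orders in the IAO basis.

B: Let us walk from the reactant end toward the product end, watching Si7, O9 and C8. Where does the transition state lie?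

A: The transition state lies at 53% of the stretch of the path in which the bonds change.

B: What do Si7-O9 and Si7-C8 look like at that place?

A: At 53% of the stretch of the path in which the bonds change the electronic energy at B3LYP-D3(BJ)/def2-SVP in the gas phase is 32.4 kcal/mol above the minimum at the reactant end of the path, with Si7-O9 at 2.00 Å (bond order 0.39), Si7-C8 at 2.34 Å (0.34).

B: And the height of the barrier?

A: In the calculation the step faces a barrier in electronic energy above the minimum at the reactant end of the path at B3LYP-D3(BJ)/def2-SVP in the gas phase that comes to 32.4 kcal/mol. Beside it stands a barrier in electronic energy above the minimum at the reactant end of the path at ωB97M-V/def2-TZVP//B3LYP-D3(BJ)/def2-SVP in the gas phase that comes to 30.0 kcal/mol.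

B: How far have the bond changes come at the transition state?

A: Judged by how far the bond changes have come at the transition state, 54% on average (under 40% early, over 60% late), the transition state is central; the per cent of the stretch says where it lies on the way, which is another measure. Along the path the bonds change in one stage.

B: Stay with Si7. What do Si7-O9 and Si7-C8 look like on the far side of the transition state?

A: At 99% of the stretch of the path in which the bonds change the electronic energy at B3LYP-D3(BJ)/def2-SVP in the gas phase is 12.8 kcal/mol above the minimum at the reactant end of the path, with Si7-O9 at 1.77 Å (bond order 0.68), Si7-C8 at 2.85 Å (0.03). The point at 99% of that stretch is not the path's end: its energy stands 24.3 kcal/mol above the minimum at the product end of the path. The calculation gives a reaction energy in electronic energy between the minima at the two ends of the path at B3LYP-D3(BJ)/def2-SVP in the gas phase that comes to -11.5 kcal/mol.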